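What does it cost to get from the left of this arrow to the right: `C[C:5]([C-:8](C#N)[N+:9](c1cccc([N+](=O)[O-])c1)=[CH2:7])=[O:4]>>C[C:5]1=[C:8](C#N)[N:9](c2cccc([N+](=O)[O-])c2)[CH2:7][O:4]1`? The step drawn here, read from left to right, is a ring closure of an acyl azomethine ylide to a 4-oxazoline.

Let us read the left side slowly. C7 is a methylene end, double-bonded to N9, and N9 carries the formal positive charge along with the nitrophenyl ring. Next to N9 stands C8, with the formal negative charge and the cyano group. C8 is also bonded to C5, the carbonyl carbon of the acetyl group, and O4 is the oxygen of that carbonyl. On the right we count a five-membered ring. One bond has to be made: C7-O4 forms. Nothing breaks outright. The rest is a reshuffling of the drawn bonds: C8-C5 rises to a double bond, N9-C7 drops to a single bond, and C5-O4 drops to a single bond.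

That leaves three questions for the board. How far apart are C7 and O4 at the transition state? How much of the reshuffling has happened there? And what happens to the charge on those two atoms along the way?

Bond orders are Wiberg bond orders in the IAO basis and charges are IAO charges, at B3LYP-D3(BJ)/def2-SVP. The optimised transition state has a C7-O4 distance of 2.11 Å at the transition state, against a C7-O4 distance of 1.43 Å at the product end of the path. The same structure carries a bond order of 0.33 for C7-O4 at the transition state. C7-O4 stands at 27% of its change in bond order. Around the ring we find a bond order of 1.30 for C8-C5, a bond order of 1.43 for N9-C7 and a bond order of 1.50 for C5-O4. This is an early transition state.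

Now the two ends of the new bond. We begin with C7 with a charge of -0.19 e at the reactant end of the path, and the saddle point holds C7 with a charge of -0.04 e at the transition state. On the other end we begin with O4 with a charge of -0.47 e at the reactant end of the path, and the saddle point holds O4 with a charge of -0.44 e at the transition state.

So how high is the pass? Unless the sentence names something else, read every energy as free energy (low modes after Grimme, 1 atm) at ωB97M-V/def2-TZVP on geometries from B3LYP-D3(BJ)/def2-SVP in the gas phase and every barrier as measured from the reactant at its lowest located minimum. Does the height hang on the functional? Level after level on the same structures (the saddle point and the minima on both sides, from B3LYP-D3(BJ)/def2-SVP), the barrier in free energy (low modes after Grimme, 1 atm) above the reactant at its lowest located minimum in the gas phase reads 6.0 kcal/mol at B3LYP-D3(BJ)/def2-SVP, 4.6 kcal/mol at PBE0-D3(BJ)/def2-TZVP, 5.8 kcal/mol at ωB97X-D/6-311+G(d,p), 5.8 kcal/mol at ωB97X-D/def2-TZVP and 5.0 kcal/mol at ωB97M-V/def2-TZVP. And what does a continuum around the molecule do? At B3LYP-D3(BJ)/def2-SVP, in electronic energy, the SMD (solvation model based on density) continuum model of acetonitrile in place of the gas phase moves the barrier, counted from the reactant at its lowest located minimum, by 0.4 kcal/mol: the two values count as about the same.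

Where does the step end? The ring closure comes out with a reaction energy of -12.2 kcal/mol in free energy (low modes after Grimme, 1 atm) between the reactant and the product, each at its lowest located minimum at ωB97M-V/def2-TZVP//B3LYP-D3(BJ)/def2-SVP in the gas phase.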